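Start at the reactant end of the path, before any bond has started to change. Two separate ketenes are all there is at that point, and the step written out is `ClC=[C:1]=[O:4].CC[C:3](C)=[C:5]=O>>CC[C@:3]1(C)/[C:1](=C/Cl)[O:4][C:5]1=O`. As drawn, from left to right, this step is a [2+2] cycloaddition of two ketenes to a 4-alkylidene beta-lactone (the diketene type).

Take the two molecules in turn, the way I go through any pair of reagents. One ketene is `ClC=[C:1]=[O:4]`. Its central carbon is C1, which has a double bond to O4 on one side and a double bond to an outer carbon on the other. That outer carbon carries a chlorine and a hydrogen, so the chlorine stands next to a reacting atom and not on one. The other ketene is `CC[C:3](C)=[C:5]=O`. Here the central carbon is C5, and its outer carbon is C3. C3 carries a methyl group and an ethyl group and has no hydrogen. C5 has an oxygen of its own, which stays double-bonded to it from one end of the drawing to the other.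

Now follow the atoms. The outer carbon of the second ketene joins the central carbon of the first, and the new bond C3-C1 forms. The oxygen of the first ketene joins the central carbon of the second, and the new bond C5-O4 forms. Two bonds form, and none breaks outright. C3-C5 drops to a single bond. C1-O4 drops to a single bond.

The product is `CC[C@:3]1(C)/[C:1](=C/Cl)[O:4][C:5]1=O`, and it has a four-membered ring. Walking round that ring from C3, you meet C1, then O4, then C5, and then C3 again. C5 is now the carbonyl carbon of the ester group, bonded to O4 and to C3. C1 is bonded to O4 and C3, and it keeps its double bond to the outer carbon, which still holds the chlorine and the hydrogen, now outside the ring. The drawing fixes the geometry of that double bond. C3 ends up as a quaternary carbon with four different groups on it: C1, C5, the methyl group and the ethyl group. The drawing gives that centre one definite handedness.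

How far a bond has come means the share that it has made of its change in Wiberg bond order between the path's two ends; energies are electronic, at B3LYP-D3(BJ)/def2-SVP, in the gas phase, counted from the complex of the two partners. 13.3 kcal/mol up to the saddle point, -32.7 kcal/mol from end to end of the path. The saddle point has C3-C1 at 1.65 Å (bond order 0.71) and C5-O4 at 2.44 Å (bond order 0.12). There the two forming bonds have come 43% of their way on the mean; in its class, 251 steps computed alike, the median is 33% and eight of ten lie between 26% and 44%: this step lies at the upper edge of that span, within a point of its end. Halved at the median of their reaction energies, -30.8 kcal/mol, these steps show a median of 28% at the saddle points of the more downhill half and of 39% in the other half: in this class the bonds have come less far at the saddle points of the more downhill steps; this step is of the more downhill half. Its class beside two others computed alike, in the order of their median reaction energies; each gives that median and the median of how far the bonds have come at the saddle points: 46 steps of the kind a 1,3-dipolar cycloaddition of a nitrile ylide to an alkyne: -91.5 kcal/mol, 16%; this step's own class, 251 steps: -30.8 kcal/mol, 33%; 128 steps of the kind a loss of dihydrogen from a five-membered ring (a 1,4-elimination across the ring): +10.1 kcal/mol, 47%. Of every 100 steps of this step's class 97 have the bond in C3-C1's place further along at the saddle point, 0 the one in C5-O4's place, and in 3 the two are level or no call can be made; in this step C3-C1 is the further along. A next step of this step's class has 11 points to allow for around the class's median: eight of ten or more of its steps keep within that; less far the more downhill that next step is.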